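Take the starting material, `COc1ccc([C:7]2=[CH:4][C@H:2]3O[C@@H:3]2[CH:5]=[CH:8]3)cc1`. An oxygen bridges C2 and C3, the two ring-junction carbons, and each of them carries one hydrogen. Two more bridges link those junctions, and each holds a carbon-carbon double bond. One runs from C2 through C4 and C7 to C3. C4 carries a hydrogen and C7 carries the methoxyphenyl group. The other bridge runs from C2 through C8 and C5 to C3 and carries hydrogen alone.

The frame can come apart in two ways, and each way leaves the oxygen and four carbons as a furan ring. Path 2 is `COc1ccc([C:7]2=[CH:4][C@H:2]3O[C@@H:3]2[CH:5]=[CH:8]3)cc1>>COc1ccc([C:7]#[CH:4])cc1.o1[cH:2][cH:8][cH:5][cH:3]1`. Here C2-C4 and C3-C7 break. The aryl bridge leaves as the alkyne `C#Cc1ccc(OC)cc1`, and `c1ccoc1` stays behind. Path 1 is `COc1ccc([C:7]2=[CH:4][C@@H:2]3O[C@H:3]2[CH:5]=[CH:8]3)cc1>>COc1ccc(-[c:7]2[cH:4][cH:2]o[cH:3]2)cc1.[CH:8]#[CH:5]`. Here C2-C8 and C3-C5 break. The bare bridge leaves as acetylene, `C#C`, and the aryl group stays on the new furan, `COc1ccc(-c2ccoc2)cc1`. The starting structures drawn for the two paths are mirror images, but either enantiomer can take either path.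

The aryl group sits on C7, one end of the bond C3-C7 that path 2 cuts. The forecaster reasoned that partial radical or polar character would build at C7 as that bond stretched, and that the methoxy-bearing ring would spread it out. Conjugation with the ring should also steady the aryl alkyne, and that should help the barrier. The forecaster thought that path 1 would get no such help at C5 and C8, and that bare acetylene would make the fragmentation more endothermic. The forecaster judged that the aryl group ending up on the furan would count for less. The forecaster expected that path 2 would have the lower barrier.

Now the barriers. Unless something else is named, an energy here is an electronic energy at ωB97M-V/def2-TZVP on geometries from B3LYP-D3(BJ)/def2-SVP in the gas phase, and a barrier is counted from the reactant at its lowest located minimum. The blind forecast that path 2 would have the lower barrier does not hold: the barrier in electronic energy above the reactant at its lowest located minimum at ωB97M-V/def2-TZVP//B3LYP-D3(BJ)/def2-SVP in the gas phase on path 1, 42.0 kcal/mol, and that on path 2, 41.6 kcal/mol, are about the same. The barrier in electronic energy above the reactant at its lowest located minimum at ωB97M-V/def2-TZVP//B3LYP-D3(BJ)/def2-SVP in the gas phase of path 2 and that of path 1 lie 0.4 kcal/mol apart, which counts as about the same. Path 2 and path 1 lie too close to name a winner.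

Next come the two saddle points. Bond orders are Wiberg bond orders in the IAO basis, at B3LYP-D3(BJ)/def2-SVP. Take path 2, where the bonds to watch are C2-C4 and C3-C7. C2-C4 has covered 53% of the way to its product bond order at the transition state of path 2, and C3-C7 has covered 65% of the way to its product bond order. Path 1 has C2-C8 and C3-C5 to watch. C2-C8 has covered 63% of the way to its product bond order at the transition state of path 1, and C3-C5 has covered 57% of the way to its product bond order. Set side by side, the transition state is central in both paths. The two paths are about the same in the mean share of their change in bond order that the two breaking bonds have made and the synchronicity, all at the transition state.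

What does differ between the two is the pair of molecules each path ends at. The reaction energy in electronic energy between the separate, relaxed molecules of the two sides at ωB97M-V/def2-TZVP//B3LYP-D3(BJ)/def2-SVP in the gas phase on path 2, 13.6 kcal/mol, is lower than that on path 1, 16.7 kcal/mol.

One more look goes to the method that supplied the geometries. The barrier in electronic energy above the reactant at its lowest located minimum at B3LYP-D3(BJ)/def2-SVP in the gas phase on path 1, 37.4 kcal/mol, is higher than that on path 2, 35.9 kcal/mol.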